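Student: In `N#CC[C:3](CC#N)=[S+:7][O-:8].C[C:5]#[C:6]C(F)(F)F>>C[C:5]1=[C:6](C(F)(F)F)[O:8][S:7][C:3]1(CC#N)CC#N`, which bonds have to be made and broken, and what stands on each side of the step?

Tutor: Two bonds have to be made, C3-C5 and O8-C6. As drawn, from left to right, this step is a 1,3-dipolar cycloaddition of a sulfine (a thiocarbonyl oxide) to an alkyne. On the left stand two molecules. The sulfine is built on a chain of three atoms, C3, S7 and O8: C3 is double-bonded to S7, S7 carries a formal positive charge and is singly bonded to O8, and O8 carries a formal negative charge. C3 holds two identical cyanomethyl groups, each a methylene carbon with a cyano group at its end. The alkyne is an open chain with a triple bond between C5 and C6; C5 carries a methyl group and C6 a trifluoromethyl group. No bond is drawn as broken outright. C3-S7 drops to a single bond, and C5-C6 drops to a double bond. On the right stands one neutral molecule, with no formal charge on S7 or O8. Its five-membered ring holds C3, C5, C6, O8 and S7, with sulfur and oxygen as neighbours. C3 is a saturated ring carbon with four single bonds, to S7, C5 and the two methylene carbons. C6, with its trifluoromethyl group, is an alkene carbon bearing oxygen, and S7 is bonded to C3 and O8 alone.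

Both levels are run on one set of geometries, from B3LYP-D3(BJ)/def2-SVP; the comparison is of electronic energies in the gas phase; a reaction energy is the difference between the separate, relaxed molecules of the two sides. From B3LYP-D3(BJ)/def2-SVP to ωB97M-V/def2-TZVP this step's reaction energy goes from -60.7 kcal/mol to -50.3 kcal/mol; the shift is +10.4 kcal/mol. Over 679 counted steps of this class, the same change of level shifts the reaction energy by +11.6 kcal/mol in the median, by +9.0 kcal/mol to +13.7 kcal/mol in eight of ten; this step is among those counted and lies inside that span. With a further step of this class in hand, its reaction energy at B3LYP-D3(BJ)/def2-SVP plus 11.6 kcal/mol stands for the one at ωB97M-V/def2-TZVP, give or take 2.6 kcal/mol (how far that span reaches from its median); the margin is on the shift between the two levels alone, not on how accurate either level is. Worked on this step, -60.7 kcal/mol plus 11.6 kcal/mol makes -49.1 kcal/mol; the value computed at ωB97M-V/def2-TZVP is -50.3 kcal/mol; the difference, 1.2 kcal/mol, is inside the margin.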